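`[H]/N=[CH:8]\[N:6](C)/[C:2](=N/[H])[C:3](=O)O`

You start with the ring of four reacting atoms at the saddle point, C2, C3, C8 and N6, and you read its atoms off this reaction: `[H]/N=[CH:8]\[N:6](C)/[C:2](=N/[H])[C:3](=O)O>>C[N:6]=[C:2]=N.[H]/N=[CH:8]\[C:3](=O)O`. What changes in this step is this: a carbon-carbon bond forms, a carbon-carbon bond breaks, a carbon-nitrogen bond breaks and a carbon-nitrogen single bond becomes a double bond; the class of this step holds steps that start from one molecule, taken from two public data sets and computed anew, that share one pattern of such changes with it. In the steps of one class the same bonds change and the same ones share an atom; the members have at most 10 non-hydrogen atoms.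

What is the starting molecule? It is one open chain built around a tertiary nitrogen: N6 carries a methyl group, C8 and C2. What sits on C8? One hydrogen, and a double bond to an imine nitrogen that bears its own hydrogen. And on C2? A second imine nitrogen of that kind, and C3, the carbon of a carboxylic acid group. Read along the chain and you meet C8, N6, C2 and C3 in a row, and the new bond joins the two ends of that row.

Which bonds change, then? C3-C8 forms, C3-C2 breaks, N6-C8 breaks, and N6-C2 rises to a double bond. What do you get? Two molecules. In the methyl carbodiimide, C2 bears two cumulated double bonds, one to N6 and one to its imine nitrogen. In the imino acid, the imine carbon C8 bears the carboxylic acid carbon C3.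

In this class one molecule passes through the saddle point; its barriers here are measured from the minimum at the reactant end of the path, at B3LYP-D3(BJ)/def2-SVP, gas phase, on that level's own geometries and harmonic frequencies. The energy that vibrations keep at absolute zero, the zero-point energy, differs between starting point and saddle point: that difference is added to the electronic barrier. This step's barrier is 86.1 kcal/mol in electronic energy and 81.6 kcal/mol with zero-point energy: a correction of -4.5 kcal/mol. Four in five of 151 counted steps of the class show a correction from -4.2 kcal/mol to -2.4 kcal/mol, median -3.2 kcal/mol; this step's correction lies under that range. Taking 3.2 kcal/mol off the electronic barrier of each of these steps gave the one with zero-point energy to within 1.0 kcal/mol in at least four cases in five: the margin to keep. What the median correction gives here, 82.9 kcal/mol, misses the computed 81.6 kcal/mol by 1.3 kcal/mol: outside the margin.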